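`c1cc(-c2ccoc2)[n:8][c:6]([N:1]=[N+:4]=[N-:9])c1`

Start with what sits where. The pyridine ring carries an azide group on C6, and C6 is bonded directly to the ring nitrogen N8. The carbon on the other side of N8 carries a furan ring. In the azide chain, N1 sits on C6, N4 is the middle nitrogen and N9 is the terminal one. The step runs `c1cc(-c2ccoc2)[n:8][c:6]([N:1]=[N+:4]=[N-:9])c1>>c1cc(-c2ccoc2)[n:8]2[n:9][n:4][n:1][c:6]2c1`. As drawn, from left to right, this step is an azide-tetrazole ring closure. N9 reaches back to N8, and N8-N9 forms as the new bond. The product has a five-membered ring of four nitrogens and one carbon, fused onto the six-membered ring.

What should this closure cost? The forecaster pictured N9 swinging round to N8 while the ring held the two atoms close. It expected the main cost to lie in turning the azide about C6-N1 and in N8 giving up its pyridine-type lone pair. It mistook the furan ring, which in fact sits on the carbon next to N8, for a remote group, and so did not expect the furan to change this much. As for the two ends of the step, the forecaster thought the new bond and the tetrazole ring would outweigh what the azide and the pyridine ring gave up. It expected the tetrazole side to finish below the azide side.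

Now for the height of the climb. What follows is electronic energy at ωB97M-V/def2-TZVP on geometries from B3LYP-D3(BJ)/def2-SVP in the gas phase wherever nothing else is named, with each barrier counted from the reactant at its lowest located minimum. For this closure the calculation arrives at a barrier of 19.5 kcal/mol in electronic energy above the reactant at its lowest located minimum at ωB97M-V/def2-TZVP//B3LYP-D3(BJ)/def2-SVP in the gas phase. The blind forecast of 22.0 kcal/mol for the barrier in electronic energy above the reactant at its lowest located minimum at ωB97M-V/def2-TZVP//B3LYP-D3(BJ)/def2-SVP in the gas phase lies 2.5 kcal/mol over the calculated value.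

A practical chemist next asks how much that figure depends on the method. With the saddle point and the minima on both sides kept as optimised at B3LYP-D3(BJ)/def2-SVP, the barrier in electronic energy above the reactant at its lowest located minimum in the gas phase comes to 19.6 kcal/mol at B3LYP-D3(BJ)/def2-SVP, 19.4 kcal/mol at B3LYP-D3(BJ)/def2-TZVP, 22.8 kcal/mol at M06-2X/def2-TZVP, 20.0 kcal/mol at PBE0-D3(BJ)/def2-SVP and 19.5 kcal/mol at ωB97M-V/def2-TZVP. Now the shifts, one method at a time. In electronic energy in the gas phase, the change from B3LYP-D3(BJ)/def2-SVP to B3LYP-D3(BJ)/def2-TZVP//B3LYP-D3(BJ)/def2-SVP moves the barrier, counted from the reactant at its lowest located minimum, by 0.2 kcal/mol, which counts as about the same. Next, in electronic energy in the gas phase, the change from B3LYP-D3(BJ)/def2-SVP to PBE0-D3(BJ)/def2-SVP//B3LYP-D3(BJ)/def2-SVP moves the barrier, counted from the reactant at its lowest located minimum, by 0.4 kcal/mol, which counts as about the same. And for the remaining method, in electronic energy in the gas phase, the change from B3LYP-D3(BJ)/def2-SVP to M06-2X/def2-TZVP//B3LYP-D3(BJ)/def2-SVP raises the barrier, counted from the reactant at its lowest located minimum, by 3.2 kcal/mol.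

Surroundings come last. Going from the gas phase to a conductor-like polarizable continuum model of acetonitrile at B3LYP-D3(BJ)/def2-SVP, in electronic energy, moves the barrier, counted from the reactant at its lowest located minimum, by 0.9 kcal/mol, which counts as about the same. Staying with that liquid, going from the gas phase to the SMD (solvation model based on density) continuum model of acetonitrile at B3LYP-D3(BJ)/def2-SVP, in electronic energy, lowers the barrier, counted from the reactant at its lowest located minimum, by 1.7 kcal/mol. Then the other liquid: going from the gas phase to a conductor-like polarizable continuum model of toluene at B3LYP-D3(BJ)/def2-SVP, in electronic energy, moves the barrier, counted from the reactant at its lowest located minimum, by 0.4 kcal/mol, which counts as about the same. And with its second model, going from the gas phase to the SMD (solvation model based on density) continuum model of toluene at B3LYP-D3(BJ)/def2-SVP, in electronic energy, lowers the barrier, counted from the reactant at its lowest located minimum, by 1.1 kcal/mol.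

That leaves the place where the step leads. The step ends with a 0.0 kcal/mol reaction energy in electronic energy between the minima at the two ends of the path at B3LYP-D3(BJ)/def2-SVP in the gas phase. It also shows a -4.8 kcal/mol reaction energy in electronic energy between the minima at the two ends of the path at ωB97M-V/def2-TZVP//B3LYP-D3(BJ)/def2-SVP in the gas phase. The closure comes with a -4.7 kcal/mol reaction energy in electronic energy between the separate, relaxed molecules of the two sides at ωB97M-V/def2-TZVP//B3LYP-D3(BJ)/def2-SVP in the gas phase. The blind forecast of -4.0 kcal/mol for the reaction energy in electronic energy between the separate, relaxed molecules of the two sides at ωB97M-V/def2-TZVP//B3LYP-D3(BJ)/def2-SVP in the gas phase lies 0.7 kcal/mol over the calculated value and counts as a hit.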